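Question: for the rearrangement `C[C:3](N)([C:8]#[N:2])[NH2:5]>>C[C:3]1(N)[N:2]=[C:8]1[NH2:5]`, how high is the barrier, and how does the number move when the level of theory is changed on the same set of optimised structures?

Answer. N5-C8 forms and C3-N2 forms, while C3-N5 breaks. In the drawn structures C8-N2 is a triple bond in the reactant and a double bond in the product. The reactant `C[C:3](N)([NH2:5])[C:8]#[N:2]` is an open chain: C3 bears a methyl group, two amino groups and the cyano group made of C8 and N2. One of the amino groups, N5, leaves C3 and ends up on the cyano carbon C8. The cyano nitrogen N2 then takes the place that has become free on C3. The product `C[C:3]1(N)[N:2]=[C:8]1[NH2:5]` therefore holds a ring of three atoms, C3, N2 and C8, with the second amino group and the methyl group still on C3.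

At the saddle point the reacting atoms C3, N5, C8 and N2 form a ring of four atoms. The saddle point and the minima on both sides were optimised once, and every other level is a single point on those structures. What is open, then? How high is the climb from the reactant minimum? What does the product cost against the reactant? By how much does each answer move from one level to the next?

On conventions, the level is B3LYP-D3(BJ)/def2-SVP in the gas phase and the energies are given in electronic energy, unless something else is named; a barrier is counted from the minimum at the reactant end of the path. With the geometry's own level as the start, the optimised structures yield a 63.1 kcal/mol barrier in electronic energy above the minimum at the reactant end of the path at B3LYP-D3(BJ)/def2-SVP in the gas phase. Between the two ends of the path lies a reaction energy of 20.3 kcal/mol in electronic energy between the minima at the two ends of the path at B3LYP-D3(BJ)/def2-SVP in the gas phase.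

Next the dispersion term is left out. The calculation then finds a 62.8 kcal/mol barrier in electronic energy above the minimum at the reactant end of the path at B3LYP/def2-SVP//B3LYP-D3(BJ)/def2-SVP in the gas phase. For the two minima it returns a reaction energy of 19.4 kcal/mol in electronic energy between the minima at the two ends of the path at B3LYP/def2-SVP//B3LYP-D3(BJ)/def2-SVP in the gas phase. As for the shift, at B3LYP-D3(BJ)/def2-SVP, in electronic energy, the D3(BJ) dispersion term moves the barrier, counted from the minimum at the reactant end of the path, by 0.3 kcal/mol, which counts as about the same.

The third level comes next. Here the single points lead to a 68.1 kcal/mol barrier in electronic energy above the minimum at the reactant end of the path at M06-2X/def2-TZVP//B3LYP-D3(BJ)/def2-SVP in the gas phase, and alongside it stands a reaction energy of 21.8 kcal/mol in electronic energy between the minima at the two ends of the path at M06-2X/def2-TZVP//B3LYP-D3(BJ)/def2-SVP in the gas phase. Set against B3LYP-D3(BJ)/def2-SVP, M06-2X/def2-TZVP//B3LYP-D3(BJ)/def2-SVP raises the barrier, counted from the minimum at the reactant end of the path, by 5.0 kcal/mol, both in electronic energy in the gas phase.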